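The methyl member: `C/[N:9]=[N+:7](\C)[N-:3]C.C1[CH:4]=[CH:6]1>>C[N:9]1[N:7](C)[N:3](C)[C@H:6]2C[C@@H:4]12`

The methoxycarbonyl member: `COC(=O)[N-:3]/[N+:7](C)=[N:9]/C.C1[CH:4]=[CH:6]1>>COC(=O)[N:3]1[N:7](C)[N:9](C)[C@H:4]2C[C@@H:6]12`

Taken from left to right as drawn, the one reaction is a 1,3-dipolar cycloaddition of an azimine to an alkene and so is the other.

The methyl member and the methoxycarbonyl member differ in one place: the group on N3. Reading each side in turn, for both at once. On the left stand two separate molecules. One is the open chain of N9, N7 and N3, drawn with a double bond between N9 and N7, a positive charge on N7 and a negative charge on N3. The other is the alkene, a three-membered ring whose double bond joins C4 and C6. On the right stands one uncharged molecule: a ring of five atoms, N9, N7, N3, C6 and C4, sharing C4-C6 with the three-membered ring. The right side has two new bonds, N9-C4 and N3-C6. No bond is lost outright: N9-N7 drops to a single bond, and C4-C6 drops to a single bond. Note for later: the changed group sits directly on N3 on both sides, an atom whose bonds change. On the left N3 is the negatively charged end of the chain; on the right it is a ring nitrogen bonded to C6. In the methoxycarbonyl member the carbonyl carbon is the atom attached to N3, with the two oxygens one atom beyond it.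

For both members the reaction energy is taken between the separate, relaxed molecules of the two sides, right-hand side less left-hand side; neither the kind of energy nor the level changes: each number is an electronic reaction energy at B3LYP-D3(BJ)/def2-SVP; reactants and products keep their gas-phase structures, and the solvent model is applied to these in a single-point calculation; reaction energies are ranked with their signs, the more negative being the lower, and not ranked at 1.0 kcal/mol or less apart.

Taken in the gas phase, the reaction energy is -56.5 kcal/mol in the methyl member's case and -69.0 kcal/mol in the methoxycarbonyl member's: the methoxycarbonyl member is lower in reaction energy by 12.5 kcal/mol.

In a conductor-like polarizable continuum model of toluene, -54.3 kcal/mol is computed as the reaction energy of the methyl member, -66.0 kcal/mol as that of the methoxycarbonyl member: the methoxycarbonyl member is lower in reaction energy by 11.7 kcal/mol.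

Run the methoxycarbonyl member's reaction forwards and the methyl member's backwards, on paper: the energy of that exchange is the methoxycarbonyl member's reaction energy less the methyl member's.

The shifts from the gas phase to the conductor-like model of toluene are +2.2 kcal/mol (the methyl member) and +3.0 kcal/mol (the methoxycarbonyl member): the difference goes from -12.5 kcal/mol to -11.7 kcal/mol, a change of 0.8 kcal/mol.

In this class, where 289 pairs of 214 reactions are counted, one reaction energy shifts by 3.3 kcal/mol and a pair's difference by 0.5 kcal/mol (median sizes); in eight pairs out of ten the difference changes by 0.9 kcal/mol at most; a lower member is named in the gas phase in 224 pairs; in the conductor-like model of toluene that member stays lower in 207, gives way in none, and the call is too close in 17; this pair is part of that count.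

On a further pair from this class, carry the difference in the gas phase over unchanged; eight times out of ten the difference in the conductor-like model of toluene lies within 0.9 kcal/mol of that; in 207 of the 224 ranked pairs the lower member stays the same; one reaction energy alone shifts by 3.3 kcal/mol in the median, at least double the 0.5 kcal/mol of a difference; agreement between the two settings is counted; the accuracy of the continuum model is a separate matter.

The rule, applied to this pair, misses by 0.8 kcal/mol, within the 0.9 kcal/mol allowed; the ranking is the same both times: the methoxycarbonyl member lies lower in the gas phase and in the conductor-like model of toluene.

How often such an estimate holds was counted on some computed cases of the class; for further cases it may hold less often.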